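`C[B-:9](C)([CH2:7][CH:5]=[CH2:8])[N+:4](C)=[CH2:1]`

Take the two bonds in this step, C8-C1 to be made and C7-B9 to be broken, and find them in the reaction as drawn: `C[B-:9](C)([CH2:7][CH:5]=[CH2:8])[N+:4](C)=[CH2:1]>>C[B:9](C)[N:4](C)[CH2:1][CH2:8][CH:5]=[CH2:7]`. As drawn, from left to right, this step is a transfer of the allyl group from boron to the imine carbon within the adduct of an allylborane with an imine, over a ring of six, giving an aminoborane. What stands on the left? It is `[CH2:8]=[CH:5][CH2:7][B-:9](C)(C)[N+:4](=[CH2:1])C`, and you will see formal charges on two neighbouring atoms. B9 carries the negative one and holds two methyl groups, N4 and the allyl group, which is bound through C7 and has its double bond between C5 and the methylene end C8. N4 carries the positive one and holds a methyl group, B9 and a double bond to the methylene carbon C1. What stands on the right? It is `[CH2:7]=[CH:5][CH2:8][CH2:1][N:4](C)[B:9](C)C`, with no formal charges. B9 now has three neighbours, and from C1 a chain runs through C8 and C5 to C7. C5-C7 rises to a double bond, while C8-C5 and N4-C1 each drop to a single bond. One set of geometries, optimised at B3LYP-D3(BJ)/def2-SVP, serves both levels; reaction energies are differences between the reactant and the product, each at its lowest located minimum; electronic energies in the gas phase are used throughout. At B3LYP-D3(BJ)/def2-SVP this step's reaction energy is -28.4 kcal/mol; at B3LYP-D3(BJ)/def2-TZVP it is -27.1 kcal/mol, a shift of +1.3 kcal/mol. Within the class, over 42 counted steps, the shift has its median at +0.8 kcal/mol; +0.1 kcal/mol to +1.2 kcal/mol holds eight of ten; this step is among those counted and lies over that span. For a further step in this class, add 0.8 kcal/mol to its reaction energy at B3LYP-D3(BJ)/def2-SVP to estimate the one at B3LYP-D3(BJ)/def2-TZVP; the margin is 0.7 kcal/mol, as far as that span reaches from the median; the margin is on the shift between the two levels alone, not on how accurate either level is. For this step the rule yields -28.4 kcal/mol plus 0.8 kcal/mol, that is -27.6 kcal/mol, where B3LYP-D3(BJ)/def2-TZVP gives -27.1 kcal/mol, 0.5 kcal/mol away, inside the margin; since the margin is the span's longer side, a step beyond the end nearer the median can still lie inside it.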